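`CC[C:8]#[N+:5][O-:2].CC[C:3]#[C:4]C>>CC[c:8]1[n:5][o:2][c:4](C)[c:3]1CC`

`CC[C:8]#[N+:5][O-:2].C[C:4]#[C:3]Br>>CC[c:8]1[n:5][o:2][c:4](C)[c:3]1Br`

Taken from left to right as drawn, each of the two reactions is a 1,3-dipolar cycloaddition of a nitrile oxide to an alkyne.

The ethyl member and the bromo member start from the same nitrile oxide: an ethyl group on C8, then C8 triple-bonded to N5, with the plus charge on N5 and the minus charge on O2. Its partner on the left-hand side is in each case an alkyne with the triple bond C3-C4 and a methyl group on C4. On the right-hand side each member has one molecule, with a ring of five atoms running C8, N5, O2, C4, C3 and back to C8. That ring closes through two new bonds: C8-C3 forms and O2-C4 forms. No bond is lost outright between any two of these atoms. C8-N5 and C3-C4, drawn triple on the left-hand side, are ring bonds on the right-hand side, and the charges on N5 and O2 are gone. The one group that changes stands on C3. In the ethyl member it is an ethyl group, in the bromo member a bromine atom. On both sides that group sits directly on an atom whose bonds change: on the left-hand side on the alkyne carbon C3, on the right-hand side on the ring carbon C3, which is bonded to C8 and C4.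

Both reaction energies are defined alike: the difference between the separate, relaxed molecules of the two sides, with the left-hand side subtracted; lower means further towards the negative; at 1.0 kcal/mol or less apart, two reaction energies are too close to call; the four reaction energies are electronic energies, computed at B3LYP-D3(BJ)/def2-SVP; in the solvent model no structure is relaxed again: reactants and products stand as optimised in the gas phase.

The ethyl member's reaction energy in the gas phase amounts to -79.4 kcal/mol, the bromo member's to -85.2 kcal/mol; the bromo member's reaction energy is the lower of the two, by 5.8 kcal/mol.

For the reaction energy in a conductor-like polarizable continuum model of toluene the calculation returns -78.4 kcal/mol for the ethyl member and -83.8 kcal/mol for the bromo member; the difference comes to 5.4 kcal/mol, and the lower value belongs to the bromo member.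

The bromo member's reaction energy less the ethyl member's equals the energy of an exchange on paper, in which the bromo member's reaction runs forwards and the ethyl member's backwards.

The ethyl member's reaction energy shifts by +1.0 kcal/mol between the gas phase and the conductor-like model of toluene; the bromo member's shifts by +1.4 kcal/mol; the difference was -5.8 kcal/mol and becomes -5.4 kcal/mol: a change of 0.4 kcal/mol.

In this class, where 245 pairs of 172 reactions are counted, the median sizes are 1.2 kcal/mol for the shift of a reaction energy and 0.2 kcal/mol for the change of a difference; in eight pairs out of ten the change stays at 0.4 kcal/mol or less; ranking is possible in the gas phase for 156 pairs: in the conductor-like model of toluene the ranking comes out the same in 147, opposite in none, too close to call in 9; the pairs counted for the class include this pair.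

Looking ahead to the next pair of this class, the difference in the gas phase is kept as the estimate in the conductor-like model of toluene, with 0.4 kcal/mol either way covering eight cases out of ten; in 147 of the 156 ranked pairs the lower member stays the same; for a single reaction energy the median shift is 1.2 kcal/mol: at least twice a difference's 0.2 kcal/mol; what is measured is the change of medium, not the error of the continuum model.

For this pair the rule is off by 0.4 kcal/mol, a miss within the 0.4 kcal/mol that covers eight pairs in ten; in the gas phase as in the conductor-like model of toluene, the lower reaction energy belongs to the bromo member.

How often such an estimate holds was counted on some computed cases of the class; for further cases it may hold less often.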